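The forecaster judged the pairing in `Br[C:6]([CH:4]=[CH2:5])=[CH2:1].C/[N:2]=[CH:7]/c1ccoc1>>C[N:2]1[CH2:1][C:6](Br)=[CH:4][CH2:5][C@H:7]1c1ccoc1` to be a weak one. As drawn, from left to right, this step is a hetero-Diels-Alder reaction of a diene with a heterodienophile. To name the two molecules, partner A is `[CH2:5]=[CH:4][C:6](=[CH2:1])Br`, which bears C1, C4, C5 and C6, and partner B is `C/[N:2]=[CH:7]/c1ccoc1`, which bears N2 and C7.

Read the drawing atom by atom. Partner A is a chain of four carbons in the order C1, C6, C4, C5, with a methylene group at each end and the bromine on C6. Partner B has a methyl group on N2, and C7 carries one hydrogen and the furan ring. Two bonds form, C5-C7 and C1-N2, and a six-membered ring closes. In the drawn product, C7-N2 drops to a single bond, and C6-C1 and C5-C4 drop to single bonds too. C4-C6 rises to a double bond, and the bromine stays on C6.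

The forecaster reasoned that partner B was a rather weak partner, with nothing on its nitrogen to activate it. The bromine on partner A was thought to be mildly withdrawing and weakly donating. It concluded that neither partner should be strongly polarised toward the other. The forecaster expected a hard climb for this pair.

The forecaster reasoned that C7 would be the electrophilic end of partner B. It expected the remote terminus C5 to be the nucleophilic end of partner A, which is probably mistaken, as donation from the bromine favours C1. On the forecaster's premise, contact between C7 and C5 should come first, so C5-C7 should run ahead of C1-N2. Nitrogen was thought to be the less electrophilic end, and lone-pair repulsion with the diene terminus should delay its approach. The forecaster concluded that C5-C7 would be the short contact and that C1-N2 would stay stretched. The forecaster pictured one bond partly made and the other hardly started. That should put the transition state roughly midway between reactants and product.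

Now the calculation. It locates a saddle point with a single imaginary frequency of 426i cm-1, on the endo path through a ring of six reacting atoms. The path has a single stage.

Start with the carbon-carbon contact. The optimised structure has C5-C7 measuring 2.65 Å at the transition state. The forecast of 2.12 Å for C5-C7 came out 0.53 Å too short.

The carbon-nitrogen contact comes next, with C1-N2 measuring 1.82 Å. The forecast of 2.60 Å for C1-N2 came out 0.78 Å too long. For scale, the path ends with C5-C7 measuring 1.54 Å at the product end of the path and C1-N2 measuring 1.46 Å.

How far have the bonds come at the saddle point? The charges are IAO charges and the bond orders are of Wiberg's kind, in the IAO basis, at B3LYP-D3(BJ)/def2-SVP. On that scale the structure shows a bond order of 0.18 for C5-C7 at the transition state and a bond order of 0.58 for C1-N2. C5-C7 has covered 19% of the way to its product bond order, and C1-N2 has covered 58% of the way to its product bond order. On average the two forming bonds stand at 38% of their change in bond order, and the calculation adds a synchronicity of 0.49 at the transition state. The blind forecast that the transition state would be central does not hold: this is an early transition state. As for the sequence, along the path C1-N2 changes before C5-C7. The forecast that C5-C7 would run ahead does not hold.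

Turn now to the orbitals of the two molecules. The calculation places the HOMO of partner A at -6.8 eV at B3LYP-D3(BJ)/def2-SVP and the LUMO of partner A at -1.3 eV at B3LYP-D3(BJ)/def2-SVP. The second molecule has the HOMO of partner B at -6.3 eV at B3LYP-D3(BJ)/def2-SVP and the LUMO of partner B at -1.0 eV at B3LYP-D3(BJ)/def2-SVP. The gap from the HOMO of partner A to the LUMO of partner B at B3LYP-D3(BJ)/def2-SVP, 5.8 eV, is larger than the gap from the HOMO of partner B to the LUMO of partner A at B3LYP-D3(BJ)/def2-SVP, 5.0 eV.

Energies come last. For these, what follows is electronic energy at PBE0-D3(BJ)/def2-SVP on geometries from B3LYP-D3(BJ)/def2-SVP in the gas phase, with each barrier counted from the separated molecules, wherever nothing else is named. On the cost side of the saddle point stands 24.0 kcal/mol of electronic energy to distort partner A into its transition-state shape at B3LYP-D3(BJ)/def2-SVP in the gas phase. The other molecule asks for 6.6 kcal/mol of electronic energy to distort partner B into its transition-state shape at B3LYP-D3(BJ)/def2-SVP in the gas phase. On the return side stands an electronic interaction energy of -12.3 kcal/mol between the two distorted partners at the transition state at B3LYP-D3(BJ)/def2-SVP in the gas phase. The step as a whole has a reaction energy that comes to -42.1 kcal/mol in electronic energy between the separate, relaxed molecules of the two sides at PBE0-D3(BJ)/def2-SVP//B3LYP-D3(BJ)/def2-SVP in the gas phase.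

That leaves the height of the climb. On the geometries optimised at B3LYP-D3(BJ)/def2-SVP, the saddle point's and those of the minima on both sides, the barrier in electronic energy above the separated molecules in the gas phase comes to 18.2 kcal/mol at B3LYP-D3(BJ)/def2-SVP, 22.9 kcal/mol at B3LYP-D3(BJ)/def2-TZVP, 21.9 kcal/mol at M06-2X/6-31G(d), 24.6 kcal/mol at M06-2X/def2-TZVP and 16.0 kcal/mol at PBE0-D3(BJ)/def2-SVP. The blind forecast of 26.0 kcal/mol for the barrier in electronic energy above the separated molecules at PBE0-D3(BJ)/def2-SVP//B3LYP-D3(BJ)/def2-SVP in the gas phase came out 10.0 kcal/mol too high. With the geometries unchanged, a better level, ωB97M-V/def2-TZVP, gives this step a barrier of 25.2 kcal/mol and a reaction energy of -33.0 kcal/mol.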